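`CC(C)(C)[C:1]1=[CH:2][C@:10]2(C(F)(F)F)[C:8](=O)[O:4][C@H:11]1[CH:3]=[CH:7]2>>O=[C:8]=[O:4].CC(C)(C)[c:1]1[cH:11][cH:3][cH:7][c:10](C(F)(F)F)[cH:2]1`

`CC(C)(C)[C:1]1=[CH:2][C@:10]2(Cl)[C:8](=O)[O:4][C@H:11]1[CH:3]=[CH:7]2>>O=[C:8]=[O:4].CC(C)(C)[c:1]1[cH:11][cH:3][cH:7][c:10](Cl)[cH:2]1`

The pair shown is made of two reactions of a single class: each time, from left to right as drawn, a retro-Diels-Alder loss of carbon dioxide from the bicyclic adduct of a 2-pyrone and an alkyne.

One group is swapped between the two structures: C10 carries a trifluoromethyl group in the trifluoromethyl member and a chlorine atom in the chloro member. On the left of each arrow stands one bicyclic molecule, a six-membered carbon ring spanned by a lactone bridge. The bridge links C10 to C11 through the carbonyl carbon C8 and O4. On the right stand two molecules: carbon dioxide, made up of C8, O4 and the carbonyl oxygen, and a benzene ring with the tert-butyl group on C1 and the swapped group on C10, C2 lying between those two carbons.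

In both members two bonds are gone on the right: C10-C8 and C11-O4. No new bond joins atoms that were apart on the left. What the right-hand side has new lies between atoms already joined: O4-C8 rises to a double bond, and C10-C7, C10-C2, C3-C11 and C11-C1, single on the left, gain double-bond character as bonds of the benzene ring. C7-C3 and C2-C1, double on the left, are bonds of that ring on the right.

The swapped group stands directly on C10, an atom whose bonds change. On the left C10 is the bridgehead that holds C8; on the right it is a ring carbon with C7 and C2 as neighbours. C11, the other end of the bridge, lies three ring bonds from C10 by either route, on both sides of the arrow.

A difference of 1.0 kcal/mol or less is too close to call; above that, the lower reaction energy is the more negative or less positive one; the four reaction energies are computed at B3LYP-D3(BJ)/def2-SVP for the gas phase; structures are not part of the comparison: reactants and products are those of B3LYP-D3(BJ)/def2-SVP, and so are the harmonic frequencies; for both members the reaction energy is taken between the separate, relaxed molecules of the two sides, right-hand side less left-hand side; a molecule's zero-point-corrected energy takes in, beside the electronic energy, the energy that its harmonic vibrations keep at absolute zero.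

The reaction energies in electronic energy are -46.5 kcal/mol (the trifluoromethyl member) and -49.1 kcal/mol (the chloro member): the chloro member is lower in reaction energy by 2.6 kcal/mol.

For the reaction energy in the zero-point-corrected energy the calculation returns -48.1 kcal/mol for the trifluoromethyl member and -50.7 kcal/mol for the chloro member, so that the chloro member lies 2.6 kcal/mol lower.

The difference, the chloro member's reaction energy less the trifluoromethyl member's, is itself a reaction energy: that of a formal exchange, the chloro member's reaction run forwards and the trifluoromethyl member's run backwards.

Between electronic energy and the zero-point-corrected energy the shifts in reaction energy are -1.6 kcal/mol for the trifluoromethyl member, -1.6 kcal/mol for the chloro member; the difference is -2.6 kcal/mol both times: unchanged to the tenth.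

Within the class (329 counted pairs from 247 reactions), one reaction energy shifts by 1.8 kcal/mol and a pair's difference by 0.1 kcal/mol (median sizes); in eight pairs out of ten the difference changes by 0.2 kcal/mol at most; a lower member is named in electronic energy in 250 pairs; in the zero-point-corrected energy that member stays lower in 243, gives way in none, and the call is too close in 7; the pairs counted for the class include this pair.

For one more pair from the class, estimate the difference in the zero-point-corrected energy by the one in electronic energy; eight times out of ten the two lie within 0.2 kcal/mol; of the 250 ranked pairs the ranking survives in 243; single reaction energies are shifted at least twice as much, 1.8 kcal/mol against 0.1 kcal/mol in the median; what is measured is the change of the kind of energy, not the error of the harmonic treatment.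

The rule holds exactly here: the difference is the same to the tenth at both settings; the chloro member stays the lower member, in electronic energy and in the zero-point-corrected energy.

How often such an estimate holds was counted on some computed cases of the class; for further cases it may hold less often.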